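`C[C@@:4]12CC[C@@H:7]([CH:3]=[N:2]1)[N:5]=[N:6]2>>C[C:4]1=[N:2][CH:3]=[CH:7]CC1.[N:5]#[N:6]`

`CC(=O)N(C)[C@H]1C[C@@:4]2(C)[N:2]=[CH:3][C@@H:7]1[N:5]=[N:6]2>>CC(=O)N(C)[C@H]1C[C:4](C)=[N:2][CH:3]=[CH:7]1.[N:5]#[N:6]`

Taken from left to right as drawn, each of the two reactions is a retro-Diels-Alder loss of dinitrogen from the bridged adduct of an azine and an alkene or allene.

Common to the hydrogen member and the acetyl(methyl)amino member is the core of the drawing: the left-hand side holds one bridged molecule, and the right-hand side holds two, a six-membered ring and dinitrogen. On the left-hand side, three bridges link the bridgehead carbons C4 and C7. One bridge runs through N2 and C3, which are doubly bonded to each other, with N2 on C4 and C3 on C7. A second runs through N6 and N5, also doubly bonded to each other, with N6 on C4 and N5 on C7. The third is a saturated two-carbon bridge. On the right-hand side, C4-N6 and N5-C7 are gone. N6-N5 rises to a triple bond in dinitrogen. C4-N2 rises to a double bond, C7-C3 rises to a double bond, and C3-N2 drops to a single bond.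

The two members differ at one carbon of the saturated chain, the one bonded to C7. In the hydrogen member it carries a hydrogen; in the acetyl(methyl)amino member it carries the acetyl(methyl)amino group, attached through that group's nitrogen. On each side of the reaction this carbon stands next to C7, and one methylene carbon separates it from C4.

Neither kind of energy has structures of its own: structures and harmonic frequencies are those of B3LYP-D3(BJ)/def2-SVP; a difference of 1.0 kcal/mol or less is too close to call; above that, the lower reaction energy is the more negative or less positive one; the four reaction energies are computed at B3LYP-D3(BJ)/def2-SVP for the gas phase; both reaction energies are defined alike: the difference between the separate, relaxed molecules of the two sides, with the left-hand side subtracted; free energy is meant at 298.15 K, with each molecule as an ideal gas at 1 atm; two product molecules have more free motion than the one reactant had, and only the free energy counts that gain of entropy.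

In electronic energy the hydrogen member shows a reaction energy of -31.6 kcal/mol, the acetyl(methyl)amino member one of -34.4 kcal/mol; the two differ by 2.8 kcal/mol, with the acetyl(methyl)amino member the lower.

In free energy the reaction energy of the hydrogen member is -46.9 kcal/mol and that of the acetyl(methyl)amino member -49.8 kcal/mol; the acetyl(methyl)amino member's reaction energy is the lower of the two, by 2.9 kcal/mol.

The difference, the acetyl(methyl)amino member's reaction energy less the hydrogen member's, is itself a reaction energy: that of a formal exchange, the acetyl(methyl)amino member's reaction run forwards and the hydrogen member's run backwards.

Between electronic energy and free energy the shifts in reaction energy are -15.3 kcal/mol for the hydrogen member, -15.4 kcal/mol for the acetyl(methyl)amino member: the difference goes from -2.8 kcal/mol to -2.9 kcal/mol, a change of 0.1 kcal/mol.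

From 385 reactions of this class 416 pairs were formed and counted: the median shift of a reaction energy is 15.3 kcal/mol in size, the median change of a difference 0.2 kcal/mol; eight in ten differences change by 0.4 kcal/mol or less; 191 pairs can be ranked in electronic energy, and in free energy the ranking is unchanged in 174, reversed in none and lost, as too close, in 17; this pair is one of the pairs counted for the class.

Given a further pair from this class, the difference in electronic energy serves as the estimate in free energy, to within 0.4 kcal/mol eight times out of ten; the lower member stays the lower in 174 of 191 pairs that can be ranked; a difference changes by 0.2 kcal/mol in the median, a reaction energy on its own shifts by 15.3 kcal/mol: at least twice as much; the counts compare one setting with the other and give no verdict on the harmonic treatment.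

For this pair the rule is off by 0.1 kcal/mol, a miss within the 0.4 kcal/mol that covers eight pairs in ten; in electronic energy as in free energy, the lower reaction energy belongs to the acetyl(methyl)amino member.

How often such an estimate holds was counted on some computed cases of the class; for further cases it may hold less often.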